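`CCC[C:2](/[CH:9]=[C:3](/C)[O:6][C:8](C)=O)=[N:7]\C>>CCC/[C:2](=[CH:9]/[C:3](C)=[O:6])[N:7](C)[C:8](C)=O`

`C/[N:7]=[CH:2]/[CH:9]=[C:3](/C)[O:6][C:8](C)=O>>C[N:7](/[CH:2]=[CH:9]\[C:3](C)=[O:6])[C:8](C)=O`

Taken from left to right as drawn, the one reaction is a 1,5-shift of an acyl group from oxygen to nitrogen and so is the other.

The single change between the two structures is the group on C2: a propyl group in the propyl member, a hydrogen atom in the hydrogen member. On the left-hand side of each reaction stands one open chain, in which N7, bearing a methyl group, is double-bonded to C2, C2 is single-bonded to C9, C9 is double-bonded to C3, and C3 bears a methyl group and O6; O6 carries an acetyl group through its carbonyl carbon, C8. On the right-hand side stands again one open chain, now with C8 on N7 and with O6 as the carbonyl oxygen of a ketone at C3. In both reactions the new bond is N7-C8, and O6-C8 is lost. Between the two sides, N7-C2 drops to a single bond, C2-C9 rises to a double bond, C9-C3 drops to a single bond and C3-O6 rises to a double bond. On each side the changed group sits on C2, itself an atom of N7-C2 and C2-C9 and the neighbour of N7; on the right-hand side C2 lies two bonds from C8.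

Neither the kind of energy nor the level changes: each number is an electronic reaction energy at B3LYP-D3(BJ)/def2-SVP; structures are not part of the comparison: reactants and products are the gas-phase ones in both media; a difference of 1.0 kcal/mol or less is too close to call; above that, the lower reaction energy is the more negative or less positive one; for both members the reaction energy is taken between the reactant and the product, each at its lowest located minimum, right-hand side less left-hand side.

In the gas phase, -10.6 kcal/mol is computed as the reaction energy of the propyl member, -9.5 kcal/mol as that of the hydrogen member: a difference of 1.1 kcal/mol, and the propyl member lies lower.

For the reaction energy in a conductor-like polarizable continuum model of toluene the calculation returns -11.8 kcal/mol for the propyl member and -10.4 kcal/mol for the hydrogen member: a difference of 1.4 kcal/mol, and the propyl member lies lower.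

Run the hydrogen member's reaction forwards and the propyl member's backwards, on paper: the energy of that exchange is the hydrogen member's reaction energy less the propyl member's.

As the medium changes, the propyl member's reaction energy shifts by -1.2 kcal/mol, the hydrogen member's by -0.9 kcal/mol; the difference reads +1.1 kcal/mol in the gas phase and +1.4 kcal/mol in the conductor-like model of toluene and so changes by 0.3 kcal/mol.

For this class the count runs over 168 pairs, which draw on 147 reactions: this change of medium shifts a reaction energy by 1.0 kcal/mol and the difference within a pair by 0.6 kcal/mol, median sizes; in eight pairs out of ten the difference changes by at most 1.2 kcal/mol; ranking is possible in the gas phase for 107 pairs: in the conductor-like model of toluene the ranking comes out the same in 95, opposite in none, too close to call in 12; this pair is part of that count.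

If a further pair from the class is to be judged, the difference in the gas phase serves as the estimate in the conductor-like model of toluene, to within 1.2 kcal/mol eight times out of ten; of the 107 ranked pairs the ranking survives in 95; the 0.6 kcal/mol of a difference compares with 1.0 kcal/mol for a reaction energy on its own: larger, though not double; the 1.2 kcal/mol reflects how the differences scatter, not how accurate the continuum model is.

This pair: a change of 0.3 kcal/mol in the difference, within the 1.2 kcal/mol that covers eight pairs in ten; and the propyl member keeps the lower reaction energy from the gas phase to the conductor-like model of toluene.

How often such an estimate holds was counted on some computed cases of the class; for further cases it may hold less often.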